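Start with what you can read off the drawing, `O=C[C:4]#[N+:6][S-:5].CC[C:1](C=O)=[CH2:8]>>CC[C@:1]1(C=O)[C:4](C=O)=[N:6][S:5][CH2:8]1`: a formyl group sits on C4, C1 carries a formyl group and an ethyl group, and C8 is a bare methylene end with two hydrogens. The step drawn here, read from left to right, is a 1,3-dipolar cycloaddition of a nitrile sulfide to an alkene. What is each molecule? On the left you have two of them. The nitrile sulfide is a chain in which C4 is triple-bonded to N6 and N6 is bonded to S5, with a positive formal charge on N6 and a negative one on S5. The alkene has its double bond between C1 and C8. And on the right? You have one molecule, free of formal charges, built on a five-membered ring of three carbons, one nitrogen and one sulfur. Which bonds are new? C4-C1 forms, and S5-C8 forms. Which bonds are gone? C1-C8 drops to a single bond, and C4-N6, drawn triple on the left, is drawn double in the ring. What do you see at C1 on the right? It is bonded to four carbons and is drawn as a stereocentre.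

By reaction energy is meant the difference between the separate, relaxed molecules of the two sides; the geometries come from B3LYP-D3(BJ)/def2-SVP and stay the same at both levels; the energies are electronic, in the gas phase. This step's reaction energy is -49.7 kcal/mol at M06-2X/def2-TZVP and -55.4 kcal/mol at ωB97M-V/def2-TZVP; that is a shift of -5.7 kcal/mol. Over 792 counted steps of this class, shifts run from -6.6 kcal/mol to -5.3 kcal/mol in eight cases of ten, with a median of -6.0 kcal/mol; this step is among those counted and lies inside that span. For a further step of this class, the class's rule gives that step's reaction energy at ωB97M-V/def2-TZVP as the one at M06-2X/def2-TZVP less 6.0 kcal/mol, give or take 0.7 kcal/mol, that span's farthest reach from its median; such a margin covers the move from one level to the other and says nothing of the error left at the second. On this step: -49.7 kcal/mol less 6.0 kcal/mol gives -55.7 kcal/mol, against -55.4 kcal/mol at ωB97M-V/def2-TZVP; the two values lie 0.3 kcal/mol apart, inside the margin.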